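In `FC(F)(F)C[C:5](CC(F)(F)F)=[O+:4][O-:1]>>FC(F)(F)C[C:5]1(CC(F)(F)F)[O:1][O:4]1` C5-O1 has to be made, a new bond between the carbon and the terminal oxygen, and C5-O4 drops to a single bond. The step drawn here, read from left to right, is a closure of a carbonyl oxide to a dioxirane. The reactant `[O-:1][O+:4]=[C:5](CC(F)(F)F)CC(F)(F)F` is a neutral molecule with separated formal charges: O4 carries the positive one and O1 the negative one. Its reacting end is a chain of three atoms, C5, O4 and O1, with O1 at the terminus, bonded to O4 alone. Beside O4, C5 bears two identical substituents; each is a methylene group that carries a trifluoromethyl group, and the methylene end is the one attached to C5. Neither oxygen carries any other substituent. The product `FC(F)(F)C[C:5]1(CC(F)(F)F)[O:1][O:4]1` has a new three-membered ring of C5, O1 and O4, and it carries no formal charge. C5 now bears two oxygens and the two substituents, all by single bonds, and each oxygen bears two single bonds. Measured from the reactant at its lowest located minimum, the two barriers share one level, B3LYP-D3(BJ)/def2-SVP in the gas phase, which also gave geometries and harmonic frequencies; in this class one molecule passes through the saddle point. Vibrations keep half a quantum each even at absolute zero: the zero-point energy; its change on the way to the saddle point goes into the barrier. A barrier of 23.3 kcal/mol with zero-point energy stands beside this step's electronic barrier of 24.2 kcal/mol: the correction is -0.9 kcal/mol. With 32 of the class's steps counted the median correction is -0.9 kcal/mol; four in five range from -1.4 kcal/mol to -0.7 kcal/mol; the step told here lies inside that range. Expect a further step's barrier with zero-point energy to be its electronic barrier less 0.9 kcal/mol, with a margin of 0.5 kcal/mol, as in at least four of five counted steps of the class. On this step the rule predicts 23.3 kcal/mol, the calculation finds 23.3 kcal/mol, 0.0 kcal/mol away, inside the margin.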